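`[CH2:2]=[NH+:1][CH2-:7].CC(C)/[CH:5]=[CH:8]/C>>CC(C)[C@H:5]1[CH2:7][NH:1][CH2:2][C@@H:8]1C`

`[CH2:2]=[NH+:1][CH2-:7].CO/[CH:5]=[CH:8]/C>>CO[C@H:5]1[CH2:7][NH:1][CH2:2][C@@H:8]1C`

The two reactions drawn here belong to one class: read from left to right, each is a 1,3-dipolar cycloaddition of an azomethine ylide to an alkene.

What stays the same in both reactions is the ylide, a chain of three atoms: C2, a methylene carbon double-bonded to N1, which carries a hydrogen and the positive charge; and C7, a methylene carbon with the negative charge. The same goes for the alkene's core: C5 and C8 are joined by a double bond, and C8 carries a methyl group. Two bonds form, C2-C8 and C7-C5, and no bond breaks outright. C2-N1 drops to a single bond, and so does C8-C5. The one group that is changed sits directly on C5, an atom that gains a bond: an isopropyl group in the isopropyl member, and a methoxy group, attached through oxygen, in the methoxy member. Each product is a neutral pyrrolidine, a saturated ring of five atoms, with the methyl group on C8 and the varied group on C5.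

No structure is optimised anew for either level: the geometries are those of B3LYP-D3(BJ)/def2-SVP; the two barriers have the same kind of zero: the separated molecules; two barriers that lie 1.0 kcal/mol or less apart count as too close to call; the numbers compared are electronic energies in the gas phase.

The isopropyl member's barrier stands at 3.0 kcal/mol and the methoxy member's at 4.1 kcal/mol at M06-2X/def2-TZVP: the two lie 1.1 kcal/mol apart, and the isopropyl member has the lower barrier.

At ωB97M-V/def2-TZVP one finds a barrier of 3.1 kcal/mol for the isopropyl member and of 4.1 kcal/mol for the methoxy member; at 1.0 kcal/mol apart the two are too close to call.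

The change from M06-2X/def2-TZVP to ωB97M-V/def2-TZVP moves the isopropyl member's barrier by +0.1 kcal/mol and the methoxy member's by 0.0 kcal/mol; the methoxy member's barrier less the isopropyl member's makes a gap of +1.1 kcal/mol before the change and of +1.0 kcal/mol after, a move of 0.1 kcal/mol.

With 169 pairs of 181 reactions of this class counted, a gap moves by 0.2 kcal/mol in the median where a barrier moves by 0.3 kcal/mol (sizes alone), and by 0.4 kcal/mol or less in eight pairs of ten; where the gap is called at M06-2X/def2-TZVP, in 116 pairs, the order holds at ωB97M-V/def2-TZVP in 111, turns in none and is too close to call in 5; this pair is one of those counted.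

Turning to a further pair of the class, the gap at M06-2X/def2-TZVP carries over to ωB97M-V/def2-TZVP as it is, within 0.4 kcal/mol in eight cases of ten; the barriers themselves move somewhat further: 0.3 kcal/mol in the median against 0.2 kcal/mol, less than twice as far; none of these numbers says how accurate either level is.

This pair's gap moves by 0.1 kcal/mol, within the allowance of 0.4 kcal/mol; the order of the two is called at M06-2X/def2-TZVP and too close to call at ωB97M-V/def2-TZVP.

How often such an estimate holds was counted on some computed cases of the class; for further cases it may hold less often.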